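In the step `c1cc2CC(Cc2cc1)n1nc(-c2[c:4]c(OC[CH:8]=[CH2:7])c(cc2)C)c2c(N)ncnc21>>c1(ccc(C)c2OC[CH:8][CH2:7][c:4]21)-c1nn(C2Cc3c(C2)cccc3)c2c1c(N)ncn2`, the aryl carbon C4 carries no substituent and stands between two substituted ring carbons. One of these bears the fused nitrogen heterocycle, and the other bears the ether oxygen of the allyl group. Beyond that oxygen comes a methylene carbon, then C8, which is doubly bonded to the terminal carbon C7. A methyl group sits on the ring carbon next to the oxygen-bearing one.

The change drawn is an attack of an aryl radical on an allyl group that makes a six-membered ring.

One bond forms, C7-C4, and C7-C8 turns into a single bond. The product as drawn carries its radical centre on C8.

The forecaster reasoned that a sigma aryl radical should add to an alkene with ease because a strong carbon-carbon sigma bond should form at the expense of a pi bond. It reasoned that bending the tether of three atoms should make the approach of the radical orbital to the pi bond less favourable. It expected a barrier above that of the simple intermolecular addition. The forecaster thought that a strongly exothermic step should have an early transition state with a long forming bond; it thought the tether should pull that bond in slightly.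

The optimised structure shows C7-C4 of length 2.36 Å in the transition state. The guess of 2.30 Å for C7-C4 came out 0.06 Å too short. The alkene carbons show C7-C8 measuring 1.32 Å at the start of the path, beside a C7-C8 length of 1.34 Å in the transition state and a C7-C8 distance of 1.48 Å at the product end of the path. The new ring bond of the product comes to a C7-C4 distance of 1.51 Å at the end of the path.

Energies come next. Both energies and geometries were obtained with OrbMol v2, a neural network potential. The measure is gas-phase electronic energy, from the minimum on the reactant side. For this ring closure the computation returns a barrier of 5.5 kcal/mol. The blind forecast of 8.0 kcal/mol for the barrier proved 2.5 kcal/mol too high. The step as a whole has a reaction energy that comes to -41.1 kcal/mol from start to end of the path. The barrier rests on a single initial conformer. The potential imitates ωB97M-V in def2-TZVPD.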